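In `C[Si:3](C)(C)[N:2](c1ccncc1)[CH:8]=[O:1]>>C[Si:3](C)(C)[O:1]/[CH:8]=[N:2]/c1ccncc1` the bond to be made is Si3-O1 and the bond to be broken is Si3-N2. The step drawn here, read from left to right, is a 1,3-shift of a silyl group from nitrogen to oxygen. The reactant, `C[Si:3](C)(C)[N:2]([CH:8]=[O:1])c1ccncc1`, is a formamide in which N2 bears three groups: the trimethylsilyl group through Si3, a pyridine ring, and the formyl carbon C8. The pyridine ring is attached to N2 at the ring carbon opposite the ring nitrogen, and that ring nitrogen takes no part in the bond changes. C8 bears one hydrogen, a single bond to N2 and a double bond to O1. O1 is terminal, with C8 as its sole neighbour. Si3 bears three methyl groups. These methyl groups, the hydrogen on C8 and the pyridine ring stay attached as drawn on both sides of the reaction. Both sides are neutral, with no formal charge on any atom. Four bonds differ between the two structures. Beside Si3-O1 and Si3-N2, the two bonds of the chain N2, C8, O1 change their order: N2-C8 rises to a double bond and C8-O1 drops to a single bond. The reacting atoms are therefore Si3, N2, C8 and O1, and Si3 is the one among them that exchanges a neighbour. The product, `C[Si:3](C)(C)[O:1]/[CH:8]=[N:2]/c1ccncc1`, has Si3 on O1, and N2 now bears the pyridine ring and C8 alone.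

Barriers from the reactant at its lowest located minimum, in electronic energy, in the gas phase, on geometries optimised at B3LYP-D3(BJ)/def2-SVP. At M06-2X/def2-TZVP this step's barrier is 19.4 kcal/mol, at ωB97M-V/def2-TZVP 18.1 kcal/mol: a move by -1.3 kcal/mol. Eight of ten of the 137 steps of its class computed alike show a move between -1.7 kcal/mol and -0.6 kcal/mol, with a median of -1.3 kcal/mol: this step lies inside that span. A next step of this class computed alike: its barrier at M06-2X/def2-TZVP plus the class's median, give or take 0.7 kcal/mol, is what to expect at ωB97M-V/def2-TZVP: it held in eight of ten or more of these steps. For this step the sum is 18.1 kcal/mol and the barrier at ωB97M-V/def2-TZVP 18.1 kcal/mol: 0.0 kcal/mol apart, within the allowance; taken as it is, the barrier at M06-2X/def2-TZVP misses that at ωB97M-V/def2-TZVP by 1.3 kcal/mol; this step is itself among the 137 steps counted.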